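`[N-:9]=[N+:2]=[O:4].COC(OC)[C:3](C)=[CH2:6]`

Ring first: five atoms, O4, N2, N9, C6 and C3, are where the bonds change in `[N-:9]=[N+:2]=[O:4].COC(OC)[C:3](C)=[CH2:6]>>COC(OC)[C@:3]1(C)[O:4][N:2]=[N:9][CH2:6]1`.

As drawn, from left to right, this step is a 1,3-dipolar cycloaddition of nitrous oxide to an alkene.

Left side, two molecules. `[N-:9]=[N+:2]=[O:4]` is the nitrous oxide, a three-atom chain running N9, N2, O4, drawn with double bonds N9-N2 and O4-N2, a negative formal charge on the terminal N9 and a positive one on the central N2. `[CH2:6]=[C:3](C)C(OC)OC` is the alkene, with its double bond at C3-C6. C6 is a methylene end carrying two hydrogens. C3 is the substituted end: it has no hydrogen and bears a methyl group and a carbon with two methoxy groups.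

Right side, one molecule: `COC(OC)[C@@:3]1(C)[CH2:6][N:9]=[N:2][O:4]1`, a five-membered ring. Two bonds are new here, O4-C3 and N9-C6: the oxygen end of the chain closes onto the substituted alkene carbon, and the nitrogen end closes onto the methylene end. O4-N2 drops to a single bond, and C3-C6 drops to a single bond as well. The product is drawn with no formal charges, so the pair on N9 and N2 is gone. C3 now carries four different groups and is a stereocentre, drawn as one configuration.

The class is one in which two molecules become one; everything here is at B3LYP-D3(BJ)/def2-SVP in the gas phase, the geometries and harmonic frequencies too; for both reaction energies the reactant side's energy is taken off the product side's: a difference between the separate, relaxed molecules of the two sides. This step's reaction energy: -11.5 kcal/mol in electronic energy, -8.7 kcal/mol with zero-point energy; the correction is +2.8 kcal/mol. Zero-point energy is what vibrations hold even at absolute zero; two molecules end as one, so free motion has turned into further vibrations, and the product side holds more zero-point energy. Across all classes, over 22,029 computed steps in which two molecules become one (none larger than 28 non-hydrogen atoms), the middle one of the corrections is +4.5 kcal/mol; four in five stay between +3.4 kcal/mol and +5.6 kcal/mol; without a class to go by, the estimate is the electronic reaction energy plus 4.5 kcal/mol, give or take 1.1 kcal/mol. That margin comes from the classes counted, most of them cycloadditions, and holds less often outside them. Set apart as this class, 152 counted steps show a median correction of +3.0 kcal/mol, with +2.5 kcal/mol to +3.4 kcal/mol for four in five; this step lies inside that range. Knowing the class sharpens the estimate: add 3.0 kcal/mol to the electronic reaction energy of a further step to reach the one with zero-point energy, margin 0.5 kcal/mol, as far as that range reaches from the median; it is the correction's spread that the margin measures: how accurate the reaction energy is at this level is another matter. For this step the count of molecules alone leads to -7.0 kcal/mol, the calculation to -8.7 kcal/mol: a gap of 1.7 kcal/mol, outside the count's margin of 1.1 kcal/mol. By the class's rule the estimate is -11.5 kcal/mol plus 3.0 kcal/mol, or -8.5 kcal/mol: a gap of 0.2 kcal/mol to the computed -8.7 kcal/mol, inside that rule's margin of 0.5 kcal/mol; here the class's rule comes nearer.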